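Look at the reactant `CCC(=O)[C@:7](C)([CH2:1][CH:9]=[CH2:8])[CH:3]=[CH2:4]` and you see that C7 carries four carbon groups: a methyl group, the propanoyl group with its carbonyl carbon directly on C7, a vinyl arm made of C3 and C4, and an allyl arm made of C1, C9 and C8. Now set it beside the product `CCC(=O)/[C:7](C)=[CH:3]\[CH2:4][CH2:8][CH:9]=[CH2:1]`. What has to happen? The single bond C1-C7 breaks, and a new bond C8-C4 forms between the two terminal methylene ends. Of the two double bonds, C3-C4 drops to a single bond and C8-C9 drops to a single bond, while C7-C3 rises to a double bond and C9-C1 rises to a double bond. In the product the double bond at C7 stands next to the carbonyl group. The six reacting atoms C4, C3, C7, C1, C9 and C8 make up a ring of six atoms at the transition state, a chair, with the propanoyl carbonyl group s-cis to the forming C7-C3 double bond.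

What would you say from the structures alone? A forecaster who saw no number reasoned as follows. It reasoned that the acyl group on C7 should stabilise what builds up at that carbon as the bond to C1 loosens, so it expected a fairly low barrier for this kind of step. The forecaster argued that the stabilising groups sit at the breaking bond, so the cleavage of C1-C7 should run ahead of the closing of C8-C4. The forecaster thought the conjugated product would make the step release energy, and it expected that this would pull the transition state toward the reactant side. It expected both changes to fall within a single event with no intermediate.

Now walk along the path yourself. Two conventions before any value: barriers are counted from the minimum at the reactant end of the path; unless something else is named they are given in electronic energy, in the gas phase, at B3LYP-D3(BJ)/def2-SVP, and bond orders are Wiberg bond orders in the IAO basis.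

Where do the two carbon ends C8 and C4 stand near the start, and what does C7 still hold of C1? 4% into the stretch of the path in which the bonds change, the electronic energy at B3LYP-D3(BJ)/def2-SVP in the gas phase stands at 8.9 kcal/mol above the minimum at the reactant end of the path; C8-C4 is 2.68 Å long (bond order 0.05), C1-C7 is 1.62 Å long (0.89).

Next, keep your eye on the same two distances at the top of the profile. 51% into that stretch the energy stands at 25.6 kcal/mol; C8-C4 is 2.21 Å long (bond order 0.37), C1-C7 is 2.14 Å long (0.42). And where is the saddle point itself? The transition state lies at 51% of the stretch of the path in which the bonds change.

How high is the climb? The path's own profile ends in a 25.6 kcal/mol barrier in electronic energy above the minimum at the reactant end of the path at B3LYP-D3(BJ)/def2-SVP in the gas phase. A single-point energy on the same geometries yields a 34.0 kcal/mol barrier in electronic energy above the minimum at the reactant end of the path at ωB97M-V/def2-TZVP//B3LYP-D3(BJ)/def2-SVP in the gas phase.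

Now you can settle accounts. On the height, the blind forecast of 28.0 kcal/mol for the barrier in electronic energy above the minimum at the reactant end of the path at B3LYP-D3(BJ)/def2-SVP in the gas phase lies 2.4 kcal/mol over the calculated value. The blind forecast that the path would run in one stage holds: the path has a single stage. As to where the saddle point lies, the forecast that the transition state would be early does not hold: judged by how far the bond changes have come, the transition state is central. What about the sequence of the two sigma bonds? C1-C7 is half changed at 47% of the stretch of the path in which the bonds change, and C8-C4 is half changed at 58% of that stretch. Concerning that sequence, the blind forecast that C1-C7 would change before C8-C4 along the path has the numbers leaning in its favour: they put C1-C7 ahead, though not by enough on every measure for a firm call.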